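The forecaster could see the two reacting molecules as drawn and the list of bonds that change. What it could not see was any number from the calculation: energies, lengths and bond orders all lay beyond its view. The step joins two small molecules, and every reacting heavy atom carries a label. In this step, partner A is `[CH2:5]=[CH:3][NH:8]N`, which bears C3, H8, C5 and N8, and partner B is `[CH2:9]=[N:7]O`, which bears N7 and C9.

The drawings settle the bookkeeping. In partner A, C5 is double-bonded to C3, and C3 carries N8, which bears H8 and an amino group. In partner B, N7 bears a hydroxyl group and is double-bonded to C9. Two bonds form, C5-N7 and C9-H8, and one breaks, N8-H8. C3-N8 rises to a double bond, while C5-C3 and C9-N7 each drop to a single bond. H8, N8, C3, C5, N7 and C9 make up the ring of six atoms at the transition state.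

What did the structures suggest? The forecaster reasoned that this was an ene-type group transfer. It pictured one concerted motion: C5 would attack N7, the double bond would shift toward N8, and H8 would migrate to C9. It reasoned that the amino group would feed electrons through N8 into the double bond. That push should make C5 strongly nucleophilic and should leave the N8-H8 bond weak. The forecaster expected C9 to accept the hydrogen and N7 to pair with C5. The conjugated hydrazone in the product should make the step clearly downhill, and that should pull the barrier below that of an all-carbon ene reaction. A six-atom hydrogen transfer between nitrogen and carbon should still cost real energy. The forecaster concluded that one figure for the barrier would capture both effects. The forecaster pictured H8 roughly midway between N8 and C9. It expected N8-H8 to be only somewhat stretched and C9-H8 to be only partly formed. The forecaster judged that a downhill step with moderately advanced bond changes would have a central transition state.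

How high is the climb? The level is ωB97M-V/def2-TZVP//B3LYP-D3(BJ)/def2-SVP in the gas phase and the energies are given in electronic energy, unless something else is named; a barrier is counted from the separated molecules. The climb can be divided between the two partners and their contact. The 55.3 kcal/mol of electronic energy to distort partner A, the 13.7 kcal/mol of electronic energy to distort partner B and the electronic interaction energy of -32.6 kcal/mol between them add up to the barrier of 36.4 kcal/mol in electronic energy above the separated molecules at B3LYP-D3(BJ)/def2-SVP in the gas phase. The calculation's main figure for this climb is a 49.4 kcal/mol barrier in electronic energy above the separated molecules at ωB97M-V/def2-TZVP//B3LYP-D3(BJ)/def2-SVP in the gas phase. The blind forecast of 22.0 kcal/mol for the barrier in electronic energy above the separated molecules at ωB97M-V/def2-TZVP//B3LYP-D3(BJ)/def2-SVP in the gas phase came out 27.4 kcal/mol too low.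

Where does H8 stand at the saddle point? The bond it leaves opens with an N8-H8 distance of 1.02 Å at the reactant end of the path. The optimised saddle point then has an N8-H8 distance of 1.46 Å at the transition state. The forecast of 1.25 Å for N8-H8 came out 0.21 Å too short.

What of the carbon side? The path ends with a C9-H8 distance of 1.11 Å at the product end of the path, and the saddle point has a C9-H8 distance of 1.28 Å at the transition state. The forecast of 1.45 Å for C9-H8 came out 0.17 Å too long.

How close are the two heavy atoms of the new bond? For the link from C5 to N7, the saddle point has a C5-N7 distance of 2.53 Å, and the path ends with a C5-N7 distance of 1.47 Å at the product end of the path.

Which way does charge travel between the partners? The charges are IAO charges and the bond orders are of Wiberg's kind, in the IAO basis, at B3LYP-D3(BJ)/def2-SVP. The gap from the HOMO of partner B to the LUMO of partner A at B3LYP-D3(BJ)/def2-SVP, 8.5 eV, is larger than the gap from the HOMO of partner A to the LUMO of partner B at B3LYP-D3(BJ)/def2-SVP, 5.1 eV. In the calculation, partner A has given up 0.15 e of charge at the transition state, and partner B has taken up 0.15 e of charge at the transition state.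

How far has each bond come? N8-H8 has made 63% of its change in bond order at the transition state, and C9-H8 has made 60% of its change in bond order. C5-N7 has made 26% of its change in bond order. The three bonds of the heavy-atom frame stand at a bond order of 1.29 for C3-N8, a bond order of 1.62 for C5-C3 and a bond order of 1.37 for C9-N7. As for the sequence, along the path C5-N7 lags behind N8-H8. The three forming and breaking bonds have made 50% of their change in bond order on average at the transition state.

Where, then, does the saddle point lie on the path? The blind forecast that the transition state would be central holds: the saddle point is central.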